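In `Fc1c(F)c(F)c([C:1]#[N+:8][CH2-:4])c(F)c1F.CCC[C:6]#[N:2]>>CCC[C:6]1=[N:2][CH2:4][N:8]=[C:1]1c1c(F)c(F)c(F)c(F)c1F`, a pentafluorophenyl ring is bonded to C1, and C1 is triply bonded to N8, which carries a formal positive charge. N8 also holds C4, a methylene end with a formal negative charge. On the other partner, C6 bears a propyl chain and is triply bonded to N2. As drawn, from left to right, this step is a 1,3-dipolar cycloaddition of a nitrile ylide to a cyano group. The new bonds are C1-C6 and C4-N2: C1-C6 forms between the carbon bearing the ring and the carbon bearing the chain, and C4-N2 forms between the methylene end and the nitrogen of the cyano group. C6-N2 and C1-N8 are each drawn as a triple bond on the left and as a double bond on the right. The product is drawn with a five-membered ring that holds two nitrogen atoms, with the propyl chain and the pentafluorophenyl ring on its two neighbouring carbon atoms.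

How high is the saddle point that separates the two partners from this ring? Is that height one number, or does it depend on the kind of energy quoted? Where does the path end?

For all that follows, the level is ωB97M-V/def2-TZVP//B3LYP-D3(BJ)/def2-SVP in the gas phase, the energies are given in electronic energy and a barrier is counted from the separated molecules, unless something else is named. On that footing, the step has a barrier of 7.9 kcal/mol at ωB97M-V/def2-TZVP//B3LYP-D3(BJ)/def2-SVP in the gas phase, in electronic energy, above the separated molecules. The saddle point stays the same from here on; each further quantity is a new reading of the same two ends of the climb, the transition state and the separated molecules.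

Zero-point energy is the first term to enter, and with it the step shows a barrier of 9.0 kcal/mol at ωB97M-V/def2-TZVP//B3LYP-D3(BJ)/def2-SVP in the gas phase, in electronic energy with zero-point energy, above the separated molecules. The enthalpy of activation is the enthalpy of the transition state minus the enthalpy of the separated reactants, at constant pressure. In enthalpy, the calculation arrives at a barrier of 8.6 kcal/mol at ωB97M-V/def2-TZVP//B3LYP-D3(BJ)/def2-SVP in the gas phase, in enthalpy, above the separated molecules. At B3LYP-D3(BJ)/def2-SVP in the gas phase, enthalpy in place of electronic energy moves the barrier, counted from the separated molecules, by 0.7 kcal/mol: the two values count as about the same. Free energy is the next kind, and the harmonic treatment gives a barrier of 21.6 kcal/mol at ωB97M-V/def2-TZVP//B3LYP-D3(BJ)/def2-SVP in the gas phase, in free energy (harmonic, 1 atm), above the separated molecules. At B3LYP-D3(BJ)/def2-SVP in the gas phase, free energy (harmonic, 1 atm) in place of electronic energy raises the barrier, counted from the separated molecules, by 13.7 kcal/mol. The low modes are a further choice inside free energy: treated after Grimme, they bring a barrier of 22.9 kcal/mol at ωB97M-V/def2-TZVP//B3LYP-D3(BJ)/def2-SVP in the gas phase, in free energy (low modes after Grimme, 1 atm), above the separated molecules. The standard state is the remaining choice. With the harmonic treatment, the change of standard state brings a barrier of 19.7 kcal/mol at ωB97M-V/def2-TZVP//B3LYP-D3(BJ)/def2-SVP in the gas phase, in free energy (harmonic, 1 M), above the separated molecules. With the low modes after Grimme, the same change brings a barrier of 21.0 kcal/mol at ωB97M-V/def2-TZVP//B3LYP-D3(BJ)/def2-SVP in the gas phase, in free energy (low modes after Grimme, 1 M), above the separated molecules.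

The end of the path is the ring drawn above. The step has a -56.7 kcal/mol reaction energy at ωB97M-V/def2-TZVP//B3LYP-D3(BJ)/def2-SVP in the gas phase, in electronic energy, between the minima at the two ends of the path. The path also shows a -52.1 kcal/mol reaction energy at B3LYP-D3(BJ)/def2-SVP in the gas phase, in electronic energy, between the minima at the two ends of the path.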